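`c1ccc([N+:1](=[CH2:10])[CH-:5]/[CH:6]=[CH:3]\[CH3:4])cc1`

Two bonds to keep straight, H4-C10 and H4-C4, in the reaction as drawn: `c1ccc([N+:1](=[CH2:10])[CH-:5]/[CH:6]=[CH:3]\[CH3:4])cc1>>c1ccc([N:1]([CH3:10])/[CH:5]=[CH:6]\[CH:3]=[CH2:4])cc1`. As drawn, from left to right, this step is a [1,6] shift of hydrogen from a methyl group, cis to the dipole on the far carbon of the vinyl group, to the methylene end of a vinyl azomethine ylide, giving an N-methyl-1-aminodiene.

Start with the left side. It's a single molecule, net neutral, but with separated formal charges: plus on N1, minus on C5. N1 carries a phenyl group and a double bond to C10, and C10 is a methylene carbon with two hydrogens. At the far end of the chain, C4 is a methyl carbon with three hydrogens, H4 being one of them. The C3-C6 double bond is drawn cis.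

Now the right side, again a single molecule, with formal charges on no atom. N1 is an amine nitrogen here, and C5, C6, C3 and C4 make up the four carbons of a diene attached to N1 through C5. C10 is now a methyl carbon with three hydrogens, and C4 is a methylene end with two. The C6-C5 double bond is drawn cis.

Bond by bond: H4-C10 forms and H4-C4 breaks. N1-C10 drops to a single bond. C3-C6 drops to a single bond. C4-C3 rises to a double bond, and C6-C5 rises to a double bond.

A reaction energy here is the product side's energy less the reactant side's, taken between the reactant and the product, each at its lowest located minimum; in this class one molecule becomes another; everything here is at B3LYP-D3(BJ)/def2-SVP in the gas phase, the geometries and harmonic frequencies too; free energies are for ideal gases at 298.15 K, each species at 1 atm; the entropy term of a correction is minus that temperature times the change of entropy, so a loss of entropy gives it a plus sign. For this step the calculation gives a reaction energy of -25.1 kcal/mol in electronic energy and of -23.5 kcal/mol in free energy: its correction is +1.6 kcal/mol. The number of molecules stays the same, so translation and nearly all rotation carry over: the entropy term alone comes to +0.4 kcal/mol; the remaining +1.2 kcal/mol of the correction comes from zero-point energy and thermal enthalpy. Over 17,607 computed steps of every class in which one molecule becomes another (up to 26 non-hydrogen atoms), the corrections have their median at +0.1 kcal/mol; -1.6 kcal/mol to +3.1 kcal/mol holds four in five; a step of an unknown class can go by the rule by the count of molecules: its electronic reaction energy alone, with a margin of 3.0 kcal/mol. Among 127 counted steps of this class the median correction is +1.4 kcal/mol; +0.3 kcal/mol to +2.5 kcal/mol holds four in five; this step lies inside that range. For a further step of the class: add 1.4 kcal/mol to its electronic reaction energy to obtain the one in free energy; margin 1.1 kcal/mol (how far that range reaches from its median: at least four in five of the counted steps stay within that margin); both margins are on the correction between the two kinds of energy, neither on the level's own error; this class's margin exceeds half of its median correction (1.1 kcal/mol against 1.4 kcal/mol): four in five counted steps are corrected the same way, by anything from +0.3 kcal/mol to +2.5 kcal/mol, so the class's rule gives the sign rather than the amount. Worked on this step, the rule by the count of molecules keeps -25.1 kcal/mol; the calculation has -23.5 kcal/mol; the two lie 1.6 kcal/mol apart, inside the count's margin of 3.0 kcal/mol. By the class's rule the estimate is -25.1 kcal/mol plus 1.4 kcal/mol, or -23.7 kcal/mol: a gap of 0.2 kcal/mol to the computed -23.5 kcal/mol, inside that rule's margin of 1.1 kcal/mol; here the class's rule comes nearer.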